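Notes to self on a pair of rearrangements, read off the drawings before any number. Hydrogen member: `C=[C:8](C)[C:1](=O)/[CH:9]=[CH:6]\N>>C=[C:8](C)[C@H:6](N)[CH:9]=[C:1]=O`. Methyl member: `C=[C:8](C)[C:1](=O)/[C:9](C)=[CH:6]\N>>C=[C:8](C)[CH:6](N)[C:9](C)=[C:1]=O`. In each reactant C1 is the carbonyl carbon. It carries the isopropenyl group through C8 and is bonded to C9, which is double-bonded to C6, and C6 bears the amino group. In the product C8 sits on C6, and C9, C1 and the oxygen make up a ketene unit. Between the two pictures C8-C6 forms and C1-C8 breaks. The four reacting atoms C8, C1, C9 and C6 form a four-membered ring at the saddle point.

The one change is the group on C9, hydrogen or methyl. C9 neither gets a new partner nor gives one up. It is bonded to C1 on one side and to C6 on the other, each of which does.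

What would one expect from the structures alone? The forecaster reasoned that the methyl group on C9 would be wedged between its neighbours and would twist the acyl part out of conjugation, so that the reactant should sit higher in energy. The forecaster argued that a methyl group releasing electrons at C9 should also stabilise the ketene character developing at the transition state. Both effects were expected to act in the same direction. The forecaster judged that the effect should stay limited, since the methyl group was thought to sit on no migrating or bond-forming atom.

Convention for what comes next: energies are given in electronic energy at B3LYP-D3/TZVP in the gas phase, unless something else is named, and a barrier is counted from the reactant as the data set optimised it on its own. The energies are the RGD1 data set's own, at B3LYP-D3/TZVP; the set assigned each saddle point to its reaction with a trained classifier and reports no path followed from any of them at a DFT level; bond orders and charges are ours, at B3LYP-D3(BJ)/def2-SVP on the data set's geometries.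

On which member has the advantage: the blind forecast that the methyl member would have the lower barrier holds: the barrier in electronic energy at B3LYP-D3/TZVP in the gas phase (above the reactant as the data set optimised it on its own) for the methyl member, 65.5 kcal/mol, is lower than that for the hydrogen member, 70.3 kcal/mol. For the difference itself, the calculation gives that the barrier in electronic energy at B3LYP-D3/TZVP in the gas phase (above the reactant as the data set optimised it on its own) of the methyl member lies 4.8 kcal/mol below that of the hydrogen member. On the size of that gap: the blind forecast of 2.0 kcal/mol for the gap by which the methyl member would lie below the other, both barriers taken in electronic energy at B3LYP-D3/TZVP in the gas phase (above the reactant as the data set optimised it on its own), came out 2.8 kcal/mol too small.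

Now the two saddle points, bond by bond. C9 is attached to C1, and the bond to ask about next is C1-C8. The calculation gives that C1-C8 at the transition state of the methyl member, 1.84 Å, is shorter than that bond at the transition state of the hydrogen member, 1.88 Å. Within the hydrogen member, C8-C6 at the transition state of the hydrogen member, 1.99 Å, is longer than C1-C8, 1.88 Å. Within the methyl member, C8-C6 at the transition state of the methyl member, 1.96 Å, is longer than C1-C8, 1.84 Å.

For how far the bonds have changed, by bond order is meant the Wiberg bond order in the IAO basis, at B3LYP-D3(BJ)/def2-SVP on the data set's geometries. On that count, the two members are about the same in the C8-C6 distance, the share of its change in bond order that C8-C6 has made and the share of its change in bond order that C1-C8 has made, all at the transition state. As for position, the transition state is central in both members.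

Finally the product side, where the methyl group stands on the ketene unit: the reaction energy in electronic energy at B3LYP-D3/TZVP in the gas phase (between the molecules of the two sides, each as the data set optimised it on its own) for the methyl member, 19.8 kcal/mol, is lower than that for the hydrogen member, 24.1 kcal/mol.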